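Read the drawing before believing anything else: `C=C/[CH:6]=[N+:4](/C)[O-:2].FC(F)[C:3]1=[CH:7]CCC1>>C=C[C@@H:6]1[N:4](C)[O:2][C@@H:7]2CCC[C@:3]12C(F)F`. C6 carries an ethenyl group and one hydrogen, and it is double-bonded to N4. N4 carries a methyl group and O2, with the formal positive charge on N4 and the formal negative charge on O2. O2 has N4 as its only neighbour. C6 and O2 are the two outer atoms of the unit C6, N4, O2.

In the other molecule, C3 carries a difluoromethyl group and is double-bonded to C7, and C7 carries one hydrogen. The double bond C3-C7 belongs to a ring. That ring is a carbocycle of five members.

Two bonds form, C6-C3 and O2-C7. C6-N4 drops to a single bond. C3-C7 drops to a single bond. In the drawn product C3 has four carbon neighbours and no hydrogen, the ethenyl group is still on C6, and the hydrogen is still on C7. As drawn, from left to right, this step is a 1,3-dipolar cycloaddition of a nitrone to an alkene. The group on the reacting carbon of the ring sits under the dipole's middle atom, and the ring that holds the reacting double bond points away from that atom.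

Energies and distances lie outside the drawing, so each has to be asked of the calculation. First the terms: unless something else is named, barriers are counted from the complex of the two partners and given in electronic energy, in the gas phase, at B3LYP-D3(BJ)/def2-SVP; by bond order is meant the Wiberg bond order in the IAO basis, by charge the IAO charge.

How far apart are C6 and C3, and O2 and C7, at the foot of the stretch in which the bonds change? 2% into the stretch of the path in which the bonds change, the electronic energy at B3LYP-D3(BJ)/def2-SVP in the gas phase stands at 5.6 kcal/mol above the complex of the two partners; C6-C3 is 2.87 Å long (bond order 0.04), O2-C7 is 2.46 Å long (0.07).

Where, on that stretch, does the transition state lie? The transition state is reached at 54% of the stretch of the path in which the bonds change.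

How high does it stand? The calculation gives a barrier of 17.9 kcal/mol at B3LYP-D3(BJ)/def2-SVP in the gas phase, in electronic energy, above the complex of the two partners. Beside it stands a barrier of 19.8 kcal/mol at ωB97M-V/def2-TZVP//B3LYP-D3(BJ)/def2-SVP in the gas phase, in electronic energy, above the complex of the two partners.

Along the path the bonds change in one stage.

Is this transition state early or late, judged by bond order? At the transition state the two forming bonds stand, on average, at 43% of their change in bond order; under 40% counts as early and over 60% as late, so it is central; the per cent of the stretch measures something else, the place on the way.

What are the lengths and bond orders of C6-C3 and O2-C7 at the middle of the stretch? 50% into the stretch of the path in which the bonds change, the electronic energy at B3LYP-D3(BJ)/def2-SVP in the gas phase stands at 17.8 kcal/mol above the complex of the two partners; C6-C3 is 2.30 Å long (bond order 0.31), O2-C7 is 1.98 Å long (0.40). Careful: the point at 50% of that stretch is not the path's end: its energy stands 31.6 kcal/mol above the minimum at the product end of the path. The step has a reaction energy of -13.8 kcal/mol at B3LYP-D3(BJ)/def2-SVP in the gas phase, in electronic energy, between the minima at the two ends of the path. This step's reaction energy is better taken from ωB97M-V/def2-TZVP, which on the same geometries gives -23.2 kcal/mol.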